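The bonds to make and to break can be read off `C/[C:8](=[N:4]\c1ccc(F)cc1)[O:2][c:7]1ccccc1>>C[C:8]([N:4](c1ccc(F)cc1)[c:7]1ccccc1)=[O:2]`: C7-N4 has to be made and C7-O2 has to be broken. The step drawn here, read from left to right, is a Chapman rearrangement. The left side is one molecule, `C/[C:8](=[N:4]\c1ccc(F)cc1)[O:2][c:7]1ccccc1`, an aryl imidate with no formal charge. Its central carbon C8 is double-bonded to N4 and single-bonded to O2, and it carries a methyl group. O2 is the bridge between C8 and C7, and C7 is a ring carbon of a phenyl group with no substituent of its own. N4 carries a para-fluorophenyl ring, the one aryl group on nitrogen in this molecule. The right side is also one molecule, `C[C:8](=[O:2])[N:4]([c:7]1ccccc1)c1ccc(F)cc1`, a tertiary amide built from the same atoms, which makes it an isomer of the left side. Here N4 is a nitrogen with three single bonds, and two of them go to aryl rings: the para-fluorophenyl ring and the phenyl ring joined through C7. O2-C8 rises to a double bond, the carbonyl group of the amide. C8-N4 drops to a single bond. O2 has two carbon neighbours on the left side and C8 alone on the right side. Geometries, harmonic frequencies and energies are all computed at B3LYP-D3(BJ)/def2-SVP in the gas phase; both reaction energies are differences between the reactant and the product, each at its lowest located minimum, product side less reactant side; in this class one molecule becomes another; 298.15 K, every species an ideal gas at 1 atm. In electronic energy the reaction energy is -16.2 kcal/mol, in free energy -14.5 kcal/mol: this step's correction comes to +1.7 kcal/mol. +1.3 kcal/mol is the entropy term by itself: with the count of molecules unchanged, translation carries over and rotation nearly so; the remaining +0.4 kcal/mol of the correction comes from zero-point energy and thermal enthalpy. Class aside, over 14,077 computed steps in which one molecule becomes another, none larger than 26 non-hydrogen atoms, the correction has a median of 0.0 kcal/mol, and four in five lie between -1.7 kcal/mol and +2.8 kcal/mol; for a step whose class is not counted, that gives: the electronic reaction energy as it stands, margin 2.8 kcal/mol. Among 151 counted steps of this class the median correction is +1.0 kcal/mol; +0.4 kcal/mol to +1.9 kcal/mol holds four in five; the step told here stands inside that range. With the class known, add 1.0 kcal/mol to a further step's electronic reaction energy to get the one in free energy, with a margin of 0.9 kcal/mol, as far as that range reaches from the median; the two margins come from how far the corrections scatter; the error of the level itself is in neither. On this step the coarser rule adds nothing: -16.2 kcal/mol against -14.5 kcal/mol computed, 1.7 kcal/mol apart, inside the coarser rule's margin of 2.8 kcal/mol. The class's rule yields -16.2 kcal/mol plus 1.0 kcal/mol, that is -15.2 kcal/mol, and leaves 0.7 kcal/mol to the computed -14.5 kcal/mol: inside the class's margin of 0.9 kcal/mol; of the two the class's rule lands nearer.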